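In `N[C:1]1=[N:4]C[CH:2](O)[N:9]1N>>N/[C:1]([N:4]1C[CH:2]1O)=[N:9]\N` the bond to be made is C2-N4 and the bond to be broken is C2-N9. This step is classed by the bonds that change in it: a carbon-nitrogen bond forms, a carbon-nitrogen bond breaks, a carbon-nitrogen single bond becomes a double bond and a carbon-nitrogen double bond becomes a single bond; the other members are steps that start from one molecule, taken from two public data sets and computed anew, that share this pattern. In the steps of one class the same bonds change and the same ones share an atom; the members have at most 9 non-hydrogen atoms. The reactant is a five-membered ring of C1, N4, an unlabelled methylene carbon, C2 and N9, with the one double bond of the molecule, C1-N4, inside the ring. C1 is bonded to three nitrogens: N4, N9 and the nitrogen of an amino group outside the ring. C2 bears a hydroxyl group and one hydrogen, and its ring neighbours are the methylene carbon and N9. N9 carries a second amino group, joined through a nitrogen-nitrogen single bond, while N4 bears no hydrogen. C2 and N4 are both bonded to the methylene carbon, so the bond to be made links two atoms that share one neighbour. At the saddle point the reacting atoms C1, C2, N4 and N9 form a ring of four atoms. In the same step, C1-N4 drops to a single bond and N9-C1 rises to a double bond. The product has a new three-membered ring of N4, C2 and the methylene carbon, with the hydroxyl group on C2, and C1 stands outside that ring, doubly bonded to N9. Both barriers are electronic energies in the gas phase, counted from the minimum at the reactant end of the path, on geometries from B3LYP-D3(BJ)/def2-SVP. This step's barrier is 67.6 kcal/mol at M06-2X/def2-TZVP and 67.3 kcal/mol at ωB97M-V/def2-TZVP: it moves by -0.3 kcal/mol. Its class, 83 steps computed alike, has a median of -1.7 kcal/mol for that change, with eight of ten from -2.7 kcal/mol to -1.2 kcal/mol: this step lies over the upper end of that span. For a next step computed alike expect the barrier at ωB97M-V/def2-TZVP within 1.0 kcal/mol of its barrier at M06-2X/def2-TZVP plus the class's median: the sum lay that near in eight of ten or more of the steps counted. Taken as it is, this step's barrier at M06-2X/def2-TZVP misses the one at ωB97M-V/def2-TZVP by 0.3 kcal/mol; once the median is added the distance is 1.4 kcal/mol (the sum: 65.9 kcal/mol): outside the allowance; here the barrier at M06-2X/def2-TZVP taken as it is lies nearer than the sum. This step is itself among the 83 steps counted.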